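What can be trusted before any number? The drawing: `[N-:6]=[N+:3]=[O:9].CS(=O)(=O)[C:2](C)=[CH2:5]>>CS(=O)(=O)[C@:2]1(C)[N:6]=[N:3][O:9][CH2:5]1`. Partner A is `[N-:6]=[N+:3]=[O:9]`, which bears N3, N6 and O9, and partner B is `[CH2:5]=[C:2](C)S(C)(=O)=O`, which bears C2 and C5. C2 carries a methyl group and a sulfonyl group, and the sulfur of that group bears a further methyl group. C5, the other alkene carbon, is a methylene end with two hydrogens. In partner A the chain runs from N6 through N3 to O9, so both of its ends are open to attack. Two bonds form, N6-C2 and O9-C5, and a five-membered ring closes. C5-C2 drops to a single bond, and O9-N3 drops to a single bond. The step drawn here, read from left to right, is a 1,3-dipolar cycloaddition of nitrous oxide to an alkene.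

Any talk of how far a bond has come needs a definition: the charges are IAO charges and the bond orders are of Wiberg's kind, in the IAO basis, at B3LYP-D3(BJ)/def2-SVP.

What would one expect from these structures alone? The forecaster judged partner A a poor dipole that should give up a great deal of its linear stabilization on bending. It reasoned that the oxygen end would be reluctant to bond to carbon. It expected the sulfonyl group to raise the barrier by making partner B electron-poor. For the transition state, the forecaster reasoned that the nitrogen end would be the better nucleophile, which is probably mistaken, as the nucleophilic end of nitrous oxide is usually taken to be the oxygen. It expected N6-C2 to be further along in bond order than O9-C5. It expected the substituents on C2 to stretch N6-C2 somewhat, and it expected O9-C5 to stay long.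

So how far apart are the closing atoms at the saddle point? The optimised structure has 2.03 Å for O9-C5 and 2.05 Å for N6-C2 at the transition state. For scale, the finished ring has O9-C5 at 1.44 Å at the product end of the path and N6-C2 at 1.47 Å. On the oxygen side, the blind forecast of 2.30 Å for O9-C5 at the transition state turned out 0.27 Å too long. The forecast of 2.15 Å for N6-C2 turned out 0.10 Å too long, which counts as a hit.

Distances alone leave open how much bonding exists there. The bond order of O9-C5 at the transition state, 0.37, and that of N6-C2, 0.41, are about the same. The blind forecast that N6-C2 would be further along than O9-C5 at the transition state stays open: the calculation does not settle it. What of the bonds that were there from the start? The saddle point shows a bond order of 1.40 for O9-N3 at the transition state and a bond order of 1.47 for C5-C2. Where does this point lie on the way? The two forming bonds have made 40% of their change in bond order on average, and this is a central transition state. Does the path pause at an intermediate? The path runs in one stage.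

Which partner gives electrons? Partner B has given up 0.12 e of charge at the transition state, and partner A has taken up 0.12 e of charge at the transition state.

Energies need a convention of their own: unless the sentence names something else, read every energy as electronic energy at ωB97M-V/def2-TZVP on geometries from B3LYP-D3(BJ)/def2-SVP in the gas phase and every barrier as measured from the complex of the two partners. How high is the climb, and how much does the answer depend on the method? On the geometries optimised at B3LYP-D3(BJ)/def2-SVP, the saddle point's and those of the minima on both sides, the barrier in electronic energy above the complex of the two partners in the gas phase comes to 29.0 kcal/mol at B3LYP-D3(BJ)/def2-SVP, 31.6 kcal/mol at M06-2X/6-31G(d), 29.0 kcal/mol at PBE0-D3(BJ)/def2-SVP, 30.5 kcal/mol at PBE0-D3(BJ)/def2-TZVP and 32.9 kcal/mol at ωB97M-V/def2-TZVP. The blind forecast of 29.0 kcal/mol for the barrier in electronic energy above the complex of the two partners at ωB97M-V/def2-TZVP//B3LYP-D3(BJ)/def2-SVP in the gas phase turned out 3.9 kcal/mol too low.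

What does each partner pay to take up its shape at the saddle point? The electronic distortion energy of partner B at B3LYP-D3(BJ)/def2-SVP in the gas phase, 10.5 kcal/mol, is smaller than that of partner A, 33.2 kcal/mol. Set against that cost is an electronic interaction energy of -20.3 kcal/mol between the two distorted partners at the transition state at B3LYP-D3(BJ)/def2-SVP in the gas phase.

Where does the step end? For the whole step the calculation gives a -7.1 kcal/mol reaction energy at ωB97M-V/def2-TZVP//B3LYP-D3(BJ)/def2-SVP in the gas phase, in electronic energy, between the minima at the two ends of the path.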